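The question: what is the barrier of this one saddle point, and how does the number quoted depend on the kind of energy chosen? The reaction is `Cl[c:6]1nc[cH:1][n:8][n:2]1.C1COC(C[C:7]#[CH:4])O1>>Cl[c:6]1nc[cH:1][c:7](CC2OCCO2)[cH:4]1.[N:8]#[N:2]`. In the ring of the first reactant, C6 carries the chlorine and has N2 as a neighbour, while C1 carries a hydrogen and has N8 as a neighbour; N2 and N8 are bonded to each other. The alkyne is terminal: C4 carries a hydrogen, and C7 carries a methylene group attached to a cyclic acetal. As drawn, C6-C4 and C1-C7 form, C6-N2 and N8-C1 break, and N2 and N8 leave as dinitrogen. The chlorine stays on C6 and the side chain stays on C7 in the product.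

The step drawn here, read from left to right, is a Diels-Alder reaction of a triazine or pyridazine with an alkyne in which dinitrogen leaves in the same kinetic step. From the saddle point the path followed at this level leads down to the aromatic ring and dinitrogen and passes the bicyclic adduct's geometry without stopping at a minimum.

How high does the saddle point stand above the separated molecules? Does the value move when vibrations enter, and in which direction? Does the choice of standard state change it? Throughout this answer, unless something else is named, an energy here is an electronic energy at ωB97M-V/def2-TZVP on geometries from B3LYP-D3(BJ)/def2-SVP in the gas phase and a barrier is counted from the separated molecules.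

The starting value is the bare electronic energy, and the calculation arrives at a 20.6 kcal/mol barrier above the separated molecules, in electronic energy at ωB97M-V/def2-TZVP//B3LYP-D3(BJ)/def2-SVP in the gas phase. Zero-point energy is the next term, and with it the saddle point stands at a 21.7 kcal/mol barrier above the separated molecules, in electronic energy with zero-point energy at ωB97M-V/def2-TZVP//B3LYP-D3(BJ)/def2-SVP in the gas phase. Enthalpy comes next, with a 21.0 kcal/mol barrier above the separated molecules, in enthalpy at ωB97M-V/def2-TZVP//B3LYP-D3(BJ)/def2-SVP in the gas phase. Free energy is the next kind, and the harmonic treatment of the vibrations yields a 36.0 kcal/mol barrier above the separated molecules, in free energy (harmonic, 1 atm) at ωB97M-V/def2-TZVP//B3LYP-D3(BJ)/def2-SVP in the gas phase. The low modes can be treated apart, and that treatment yields a 36.3 kcal/mol barrier above the separated molecules, in free energy (low modes after Grimme, 1 atm) at ωB97M-V/def2-TZVP//B3LYP-D3(BJ)/def2-SVP in the gas phase.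

A standard state for dissolved molecules fixes the concentration at which each species is taken, in place of a fixed pressure of gas. The harmonic free energy at this standard state comes to a 34.1 kcal/mol barrier above the separated molecules, in free energy (harmonic, 1 M) at ωB97M-V/def2-TZVP//B3LYP-D3(BJ)/def2-SVP in the gas phase. With the low modes treated apart, the same standard state yields a 34.4 kcal/mol barrier above the separated molecules, in free energy (low modes after Grimme, 1 M) at ωB97M-V/def2-TZVP//B3LYP-D3(BJ)/def2-SVP in the gas phase.

Where does the step lead? The step shows a reaction energy that comes to -97.8 kcal/mol between the minima at the two ends of the path, in electronic energy at B3LYP-D3(BJ)/def2-SVP in the gas phase. It also shows a reaction energy that comes to -100.9 kcal/mol between the minima at the two ends of the path, in electronic energy at ωB97M-V/def2-TZVP//B3LYP-D3(BJ)/def2-SVP in the gas phase.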